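`CCC(=O)[N-:6][N+:5](C)=[CH2:1].C1CC1[C:2]#[CH:4]>>CCC(=O)[N:6]1[N:5](C)[CH2:1][CH:4]=[C:2]1C1CC1`

`CCC(=O)[N-:6][N+:5](C)=[CH2:1].COC[C:2]#[CH:4]>>CCC(=O)[N:6]1[N:5](C)[CH2:1][CH:4]=[C:2]1COC`

The two reactions drawn here belong to one class: read from left to right, each is a 1,3-dipolar cycloaddition of an azomethine imine to an alkyne.

The single change between the two structures is the group on C2. The cyclopropyl member has a three-membered carbon ring at that spot, bonded through one ring carbon; the methoxymethyl member has a methylene joined through oxygen to a methyl group. That group sits right on an alkyne carbon, and C2 is an atom that takes on a new bond. The other end of the triple bond, C4, carries a hydrogen. The second molecule is the same azomethine imine in both members, with a methylene end, C1, double-bonded to N5. N5 bears a methyl group and the formal positive charge; N6, bonded to it, bears the formal negative charge and a propanoyl group. Two bonds form: C1-C4 and N6-C2. No bond is drawn as breaking; C1-N5 drops to a single bond and C4-C2 drops to a double bond. Each product is a neutral five-membered ring with two neighbouring nitrogens. Its ring double bond lies between C2 and C4, and the changed group stands on C2, bonded to N6, the nitrogen with the propanoyl group.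

A barrier means, for both members, the height above the separated molecules; the kind of energy and the level stay the same throughout: electronic energy, at B3LYP-D3(BJ)/def2-SVP; no structure is optimised anew in the solvent model: the geometries are the gas-phase ones; at 1.0 kcal/mol or less a gap counts as too close to call. In the gas phase one finds a barrier of 8.2 kcal/mol for the cyclopropyl member and of 6.4 kcal/mol for the methoxymethyl member; the gap is 1.8 kcal/mol, and the lower barrier is the methoxymethyl member's. For the cyclopropyl member the barrier in a conductor-like polarizable continuum model of acetonitrile is 10.1 kcal/mol, for the methoxymethyl member it is 8.5 kcal/mol; the methoxymethyl member's is the lower by 1.6 kcal/mol. Set against the gas phase, the conductor-like model of acetonitrile moves the cyclopropyl member's barrier by +1.9 kcal/mol and the methoxymethyl member's by +2.1 kcal/mol; the gap between the two, counted as the methoxymethyl member's barrier less the cyclopropyl member's, changes from -1.8 kcal/mol to -1.6 kcal/mol, by 0.2 kcal/mol. With 57 pairs of 70 reactions of this class counted, by size, the median move is 2.3 kcal/mol for a barrier and 0.5 kcal/mol for a gap, and eight gaps of ten move by 0.9 kcal/mol or less; where the gap is called in the gas phase, in 42 pairs, the order holds in the conductor-like model of acetonitrile in 36, turns in none and is too close to call in 6; this pair is one of those counted. When a further pair of the class is taken up, the gap in the gas phase stands for the gap in the conductor-like model of acetonitrile, give or take 0.9 kcal/mol in eight cases of ten; the barriers themselves move at least twice as far: 2.3 kcal/mol in the median against 0.5 kcal/mol; none of these numbers says how accurate the continuum model is. For this pair the gap's move is 0.2 kcal/mol: within the 0.9 kcal/mol that covers eight cases of ten; the order of the two holds, with the methoxymethyl member the lower in the gas phase as in the conductor-like model of acetonitrile.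

How often such an estimate holds was counted on some computed cases of the class; for further cases it may hold less often.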